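What happens to the bonds in `CN(C)C(=O)[C:2]1=[CH:9][CH2:7][C:5](C)=[CH:1][CH2:8]1>>CN(C)C(=O)[c:2]1[cH:8][cH:1][c:5](C)[cH:7][cH:9]1.[H][H]`, and what barrier does the step carry?

As drawn, from left to right, this step is a loss of dihydrogen from a cyclohexa-1,4-diene to an arene.

The bond H8-H7 has to be made, and the bonds H8-C8 and C7-H7 have to be broken. The reactant is a six-membered carbon ring with two methylene carbons, C7 and C8, opposite each other. C8 bears H8 and C7 bears H7, and each of the two carbons carries one further hydrogen. C8 is bonded to C1 and C2, and C7 to C5 and C9. C2 bears the dimethylamide group and is drawn double to C9; C5 bears a methyl group and is drawn double to C1. H8 and H7 start on different ring carbons and end bonded to each other as dihydrogen. The arene carries the dimethylamide group on C2 and the methyl group on C5, and C7 and C8 are ring carbons with one hydrogen each. In its ring, C8-C1, C8-C2, C5-C7 and C7-C9 gain double-bond character, and C1-C5 and C9-C2, drawn double in the reactant, are ring bonds of the arene.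

Each barrier stands above the reactant at its lowest located minimum; the level is B3LYP-D3(BJ)/def2-SVP throughout, and the kind of energy is electronic; the structures are the gas-phase ones throughout, and a solvent model is laid on them in single-point calculations. This step has a barrier of 45.7 kcal/mol in the gas phase and one of 45.4 kcal/mol in a conductor-like polarizable continuum model of acetonitrile: a change of -0.3 kcal/mol. Taking the 117 counted steps of the class together, the shifts centre on a median of -0.3 kcal/mol, with eight of ten inside -0.5 kcal/mol to -0.1 kcal/mol; this step is one of the counted; it lies within that span. For a further step that belongs to this class, the class's rule gives that step's barrier in the conductor-like model of acetonitrile as the one in the gas phase less 0.3 kcal/mol, in most cases within 0.2 kcal/mol, the farthest that the span runs from its median; such a margin leaves the continuum model's own error aside; the margin of this class is larger than half of its median shift (0.2 kcal/mol against 0.3 kcal/mol): in eight of ten counted steps the barrier shifts the same way, by -0.5 kcal/mol at one end and -0.1 kcal/mol at the other. Put to this step, the rule gives 45.7 kcal/mol less 0.3 kcal/mol, or 45.4 kcal/mol: to the tenth the barrier computed in the conductor-like model of acetonitrile; had nothing been taken off, 0.3 kcal/mol would lie between the two.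

How often such an estimate holds was counted on some computed cases of the class; for further cases it may hold less often.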